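What strikes the forecaster first in `C1C[N+:9]([O-:6])=[CH:1]C1.C/[CH:3]=[CH:8]/C=O>>C[C@H:3]1[C@H:1]2CCC[N:9]2[O:6][C@@H:8]1C=O`? The step drawn here, read from left to right, is a 1,3-dipolar cycloaddition of a nitrone to an alkene. Partner A is `[O-:6][N+:9]1=[CH:1]CCC1`, which bears C1, O6 and N9, and partner B is `C/[CH:3]=[CH:8]/C=O`, which bears C3 and C8.

I read the drawing before anything else. C1 is double-bonded to N9, and N9 bears O6. O6 carries the negative formal charge and N9 the positive one. The ring of partner A holds N9, C1 and three methylene carbons. C3 and C8 share the alkene double bond. C3 bears the methyl group and C8 bears the formyl group. Two bonds must form, C1-C3 and O6-C8, so a new ring of five atoms closes onto the ring of partner A. C1-N9 drops to a single bond, and C3-C8 drops to a single bond. The formyl group stays whole and ends up on the carbon bonded to O6. That is the drawing read. I commit to it.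

Now I follow the forecaster. The forecaster mistook C1 for the nucleophilic end of the dipole, which in a nitrone is the oxygen. The forecaster argued that the formyl group should withdraw electrons from the alkene and leave C3 as the electron-poor site. The forecaster concluded that the attack of C1 on C3 should lead the process. O6-C8 should trail and should be the longer of the two forming bonds. The forecaster thought that the methyl group on C3 should push C1-C3 slightly longer and raise the barrier somewhat. The forecaster judged the nitrone a fairly reactive dipole and the alkene a moderately activated partner. The forecaster inferred a barrier from that pairing. The forecaster guessed a length for each forming bond. The forecaster expected a central transition state.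

I turn to the height of the pass. The level is PBE0-D3(BJ)/def2-TZVP//B3LYP-D3(BJ)/def2-SVP in the gas phase, the energies are given in electronic energy and a barrier is counted from the separated molecules, unless something else is named. A first figure from the calculation is a 5.5 kcal/mol barrier in electronic energy above the separated molecules at B3LYP-D3(BJ)/def2-SVP in the gas phase. The figure I settle on is a 9.4 kcal/mol barrier in electronic energy above the separated molecules at PBE0-D3(BJ)/def2-TZVP//B3LYP-D3(BJ)/def2-SVP in the gas phase. The blind forecast of 14.0 kcal/mol for the barrier in electronic energy above the separated molecules at PBE0-D3(BJ)/def2-TZVP//B3LYP-D3(BJ)/def2-SVP in the gas phase turned out 4.6 kcal/mol too high.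

Where does the step end? I write down a reaction energy of -23.8 kcal/mol in electronic energy between the separate, relaxed molecules of the two sides at PBE0-D3(BJ)/def2-TZVP//B3LYP-D3(BJ)/def2-SVP in the gas phase.

Next, what does each partner pay at the pass? The electronic distortion energy of partner A at B3LYP-D3(BJ)/def2-SVP in the gas phase, 15.5 kcal/mol, and that of partner B, 15.5 kcal/mol, are about the same. I also note an electronic interaction energy of -25.6 kcal/mol between the two distorted partners at the transition state at B3LYP-D3(BJ)/def2-SVP in the gas phase.

Now the saddle point itself, one bond at a time. It is exo, with the formyl group s-cis to the C3-C8 double bond and with the reacting atoms in a ring of five atoms. It carries a single imaginary frequency of 431i cm-1.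

The carbon-carbon bond comes next, and the optimised structure has C1-C3 measuring 1.94 Å at the transition state. The forecast of 2.15 Å for C1-C3 turned out 0.21 Å too long.

On the oxygen side I read O6-C8 measuring 2.30 Å. The forecast of 2.45 Å for O6-C8 turned out 0.15 Å too long, which counts as a hit.

For the closed ring I write C1-C3 measuring 1.56 Å at the product end of the path and O6-C8 measuring 1.40 Å.

How far has each bond come? Bond orders are Wiberg bond orders in the IAO basis and charges are IAO charges, at B3LYP-D3(BJ)/def2-SVP. The bond order of O6-C8 at the transition state, 0.28, is smaller than that of C1-C3, 0.54. Among the bonds already drawn I find a C1-N9 bond order of 1.22 at the transition state, a C3-C8 bond order of 1.36 and an O6-N9 bond order of 1.30.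

Now the motion across the pass: C1-C3 makes up 89% of the stretching of the two forming bonds in the imaginary mode, and O6-C8 makes up 11% of the stretching of the two forming bonds in the imaginary mode. The path has a single stage.

Then I put the two forming bonds on one scale. C1-C3 stands at 54% of its change in bond order at the transition state, and O6-C8 stands at 27% of its change in bond order. On average the two forming bonds stand at 41% of their change in bond order. The blind forecast that the transition state would be central holds: the saddle point is central.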